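`[CH:3]#[N+:5][NH-:9].CO[C:6]#[C:7]C`

Two alkynes meet the same dipole, `[CH:3]#[N+:5][NH-:9]`, and the group on C6 is the one difference between them: `C[C:7]#[C:6]OC` carries a methoxy group there, `C[C:7]#[C:6]C#N` a cyano group, and a methyl group sits on C7 in both. C6 is an atom that gains a bond. The new bond C3-C6 forms at this carbon, while N9-C7 forms at the other end of the triple bond. The products, `COc1cn[nH]c1C` and `Cc1[nH]ncc1C#N`, each contain a ring of five atoms. The changed group thus stands directly on a reacting atom.

The forecaster reasoned that the cyano group would lower the empty orbital of the alkyne, but it mistook C6 for the electron-poor end, which in this alkyne is the far carbon, C7. On that premise it expected the dipole carbon C3 to pair well with C6. The methoxy group was expected to raise the orbitals of the alkyne and to push electron density onto C7. The forecaster mistakenly treated C6 as electron-rich, though the electron-rich end of this alkyne is C7, and so judged that bonding C3 to C6 would work against the natural polarization of the dipole. It also expected the controlling orbital gap to widen. The forecaster concluded that the cyano member would have the lower barrier, and it guessed a figure for the gap between the two members.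

Barriers are counted from the complex of the two partners; unless something else is named they are given in electronic energy, in the gas phase, at ωB97M-V/def2-TZVP//B3LYP-D3(BJ)/def2-SVP. The blind forecast that the cyano member would have the lower barrier holds: the barrier in electronic energy above the complex of the two partners at ωB97M-V/def2-TZVP//B3LYP-D3(BJ)/def2-SVP in the gas phase for the methoxy member, 14.9 kcal/mol, is higher than that for the cyano member, 12.5 kcal/mol. On the size of the gap, the blind forecast of 6.0 kcal/mol for the gap by which the cyano member would lie below the other, both barriers taken in electronic energy above the complex of the two partners at ωB97M-V/def2-TZVP//B3LYP-D3(BJ)/def2-SVP in the gas phase, came out 3.6 kcal/mol too large. In the calculation, the barrier in electronic energy above the complex of the two partners at ωB97M-V/def2-TZVP//B3LYP-D3(BJ)/def2-SVP in the gas phase of the methoxy member lies 2.4 kcal/mol above that of the cyano member.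

Each transition state holds the reacting atoms in a ring of five. For what follows, the charges are IAO charges and the bond orders are of Wiberg's kind, in the IAO basis, at B3LYP-D3(BJ)/def2-SVP. The transition state is early in both members. How far have C3-C6 and N9-C7 come in each member? The two members are about the same in the mean share of their change in bond order that the two forming bonds have made and the charge on N9, all at the transition state. N9-C7 and C3-C6 are about equally far along at the transition state of the cyano member. On how evenly the two bonds change, the synchronicity at the transition state of the cyano member, 0.92, is larger than that at the transition state of the methoxy member, 0.83. Where the step ends is the next question. The reaction energy in electronic energy between the minima at the two ends of the path at ωB97M-V/def2-TZVP//B3LYP-D3(BJ)/def2-SVP in the gas phase for the methoxy member, -110.5 kcal/mol, is lower than that for the cyano member, -108.0 kcal/mol.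

Charge on the carbon atoms remains to be examined, beginning with the atom that bears the changed group: the charge on C6 at the transition state of the methoxy member, 0.09 e, is more positive than that at the transition state of the cyano member, -0.14 e. C3 is the atom that meets C6, and the charge on C3 at the transition state of the methoxy member, -0.13 e, is more negative than that at the transition state of the cyano member, -0.10 e. Across the triple bond from C6 stands C7, with its methyl group in both members, and the charge on C7 at the transition state of the methoxy member, -0.12 e, is more negative than that at the transition state of the cyano member, 0.05 e. Does the charge on C7 go along with the barrier here?

In this pair the lower barrier in electronic energy above the complex of the two partners at ωB97M-V/def2-TZVP//B3LYP-D3(BJ)/def2-SVP in the gas phase goes with the more positive charge on C7 at the transition state.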